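Which bonds have to be made and broken in `c1ccc([C:2]([O:1][CH2:5][CH:9]=[CH2:3])=[S:7])nc1>>c1ccc([C:2](=[O:1])[S:7][CH2:3][CH:9]=[CH2:5])nc1`? S7-C3 has to be made, and O1-C5 has to be broken.

As drawn, from left to right, this step is a concerted [3,3] rearrangement of an O-allylic thiono compound to the S-allylic thiolo compound.

What sits at the reacting atoms in the reactant? C2 is a thiocarbonyl carbon: it has a double bond to S7, a single bond to O1 and a bond to a pyridine ring, at the ring carbon next to the nitrogen. O1 bears an allyl chain through its methylene carbon C5. Next along that chain comes C9, with one hydrogen, and C9 has a double bond to the terminal methylene carbon C3.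

What is new in the product, `[CH2:5]=[CH:9][CH2:3][S:7][C:2](=[O:1])c1ccccn1`? C2-O1 rises to a double bond, and S7-C2 drops to a single bond. C5-C9 rises to a double bond, and C9-C3 drops to a single bond. C3 now bears sulfur, and C5 is now the terminal methylene carbon.

What shape do the reacting atoms take at the saddle point? They form a ring of six atoms, a chair.

Counted from the reactant at its lowest located minimum: electronic energies, gas phase, geometries from B3LYP-D3(BJ)/def2-SVP throughout. The barrier of this step: 28.1 kcal/mol at B3LYP-D3(BJ)/def2-SVP; 32.0 kcal/mol at ωB97M-V/def2-TZVP; the move, +3.9 kcal/mol. The 201 steps of its class computed alike show +5.1 kcal/mol in the median for that change, eight of ten between +4.1 kcal/mol and +5.8 kcal/mol: this step lies under the lower end of that span. For a next step of this class computed alike: add the class's median to the barrier at B3LYP-D3(BJ)/def2-SVP and allow for 1.0 kcal/mol: in eight of ten or more of these steps the sum lay that near the barrier at ωB97M-V/def2-TZVP. This step's own two misses: 3.9 kcal/mol with nothing added, 1.2 kcal/mol with the median added (33.2 kcal/mol against 32.0 kcal/mol); the second is outside the allowance. This step is one of the 201 steps counted.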